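Which bonds have to be made and broken when the furan and the alkyne in `CO[c:3]1o[cH:7][cH:8][cH:1]1.N#C[C:5]#[C:4]C#N>>CO[C@:3]12O[C@H:7]([CH:8]=[CH:1]1)[C:4](C#N)=[C:5]2C#N` react, and how far does the barrier of this step depend on the level of calculation?

Two bonds have to be made, C3-C5 and C7-C4, and the other four bonds that change stay in place with a new order. As drawn, from left to right, this step is a Diels-Alder reaction with an alkyne as the dienophile.

The first molecule is a furan, a five-membered ring made of one oxygen and the carbons C3, C1, C8 and C7. The ring oxygen joins C3 to C7, the two furan carbons that take up the new bonds. C3 carries a methoxy group and has no hydrogen; C7, C8 and C1 carry one hydrogen each. The second molecule is the alkyne, with C5 and C4 as its triple-bonded carbons and a cyano group on each of them.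

C5 bonds to C3, the carbon with the methoxy group, and C4 bonds to C7, the carbon with the hydrogen. At the saddle point the reacting atoms form a ring of six atoms: C3, C1, C8, C7, C4 and C5. Written with localised bonds, the furan has double bonds at C3-C1 and C8-C7, and a single bond at C1-C8. C3-C1 and C8-C7 each drop to a single bond, C1-C8 rises to a double bond, and C5-C4 drops from a triple to a double bond.

What is new in the product is a six-membered carbon ring, bridged by the oxygen between C3 and C7. C3 keeps its methoxy group and C7 its hydrogen, and the cyano groups stand on the new C5-C4 double bond.

Gas phase, electronic energies, barriers from the separated molecules; the geometries come from B3LYP-D3(BJ)/def2-SVP. This step's barrier is 7.3 kcal/mol at B3LYP-D3(BJ)/def2-SVP and 10.5 kcal/mol at ωB97M-V/def2-TZVP: it moves by +3.2 kcal/mol. For that change the class's median is +5.5 kcal/mol over 78 steps computed alike; eight of ten lie between +3.9 kcal/mol and +7.8 kcal/mol; this step lies under the lower end of that span. A next step of this class computed alike: its barrier at B3LYP-D3(BJ)/def2-SVP plus the class's median, give or take 2.3 kcal/mol, is what to expect at ωB97M-V/def2-TZVP: it held in eight of ten or more of these steps. This step's own sum, 12.8 kcal/mol, misses its barrier at ωB97M-V/def2-TZVP by 2.3 kcal/mol: within the allowance.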